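What does the step `C[C:2]1=[CH:5][CH2:9][CH:6]=[C:8](Br)[CH2:3]1>>C[c:2]1[cH:5][cH:9][cH:6][c:8](Br)[cH:3]1.[H][H]` make and break, and what stands at its reacting atoms?

As drawn, from left to right, this step is a loss of dihydrogen from a cyclohexa-1,4-diene to an arene.

H9-H3 has to be made, and H9-C9 and C3-H3 have to be broken. The new H9-H3 bond joins one hydrogen from C9 to one from C3. The reactant `C[C:2]1=[CH:5][CH2:9][CH:6]=[C:8](Br)[CH2:3]1` is a six-membered carbon ring. Its double bonds are C5-C2 and C8-C6; C2 carries a methyl group and C8 a bromine atom. C9, a methylene carbon bonded to C5 and C6, carries H9 and one further hydrogen. C3, a methylene carbon bonded to C2 and C8, carries H3 and one further hydrogen. On the product side stand the arene `C[c:2]1[cH:5][cH:9][cH:6][c:8](Br)[cH:3]1`, in which C9 and C3 each carry one hydrogen, and dihydrogen `[H][H]`. C9-C5, C9-C6, C2-C3 and C3-C8 are single bonds in the reactant and gain double-bond character in the product, where C5-C2 and C8-C6 are arene ring bonds.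

All energies are electronic energies in the gas phase; a reaction energy is the difference between the separate, relaxed molecules of the two sides; only the level of the energy changes: the geometries are those of B3LYP-D3(BJ)/def2-SVP. This step's reaction energy is 0.0 kcal/mol at B3LYP/def2-SVP and 1.4 kcal/mol at B3LYP-D3(BJ)/def2-SVP; that is a shift of +1.4 kcal/mol. Among the 117 steps counted for this class, the shift has a median of +1.3 kcal/mol, eight of ten from +1.2 kcal/mol to +1.9 kcal/mol; this step is among those counted and lies inside that span. As to a further step of the class, add 1.3 kcal/mol to its reaction energy at B3LYP/def2-SVP to estimate the one at B3LYP-D3(BJ)/def2-SVP, give or take 0.6 kcal/mol, as far as that span reaches from the median; that margin is on the change of level alone. Applied to this step, the rule turns 0.0 kcal/mol into 1.3 kcal/mol (plus 1.3 kcal/mol), where B3LYP-D3(BJ)/def2-SVP gives 1.4 kcal/mol, a gap of 0.1 kcal/mol, inside the margin.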